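The forecaster reasoned from the reaction `Cl[C:5]1=[CH:3]C[CH:1]=[CH:7]1.C1CC([CH:4]=[O:8])C1>>Cl[C:5]1=[CH:7][C@H:1]2C[C@@H:3]1[C@H:4](C1CCC1)[O:8]2` that a plain alkyl aldehyde would be a poor partner. As drawn, from left to right, this step is a hetero-Diels-Alder reaction of a diene with a heterodienophile. Partner A is `Cl[C:5]1=[CH:3]C[CH:1]=[CH:7]1`, which bears C1, C3, C5 and C7, and partner B is `[O:8]=[CH:4]C1CCC1`, which bears C4 and O8.

The drawn structures can be read atom by atom. Partner A is a five-membered ring in which a methylene group links C3 and C1, a chlorine atom sits on C5, and C3-C5 and C7-C1 are drawn as double bonds. C3 and C1 are the two ends of the diene. Partner B carries a cyclobutyl group on the aldehyde carbon C4, which is double-bonded to O8. Two bonds form in the step as drawn, C3-C4 and C1-O8, and they close a new ring through C3, C4, O8 and C1. C5-C7 rises to a double bond, while C3-C5, C7-C1 and C4-O8 each drop to a single bond. In the product the chlorine atom is still on C5 and the cyclobutyl group is still on C4.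

The forecaster argued that the carbonyl carbon lacked an electron-withdrawing group to lower its acceptor orbital. The cyclobutyl group was thought to donate mildly. The chlorine on C5 was thought to withdraw electron density inductively and to compensate only weakly by conjugation. The forecaster inferred that the diene would get no strong boost from it. The locked ring of the diene should keep the barrier from being prohibitive. From these points the forecaster inferred a single figure for the electronic barrier.

In geometry the two forming bonds were expected to be clearly unequal. The forecaster reasoned that C4 was the electrophilic end of the carbonyl and that C3 was the more nucleophilic diene terminus. C3-C4 should therefore be the shorter forming bond, and C1-O8 should be considerably longer. The forecaster thought that the bond to O8 would form as electron density flowed from the diene into the carbonyl. The forecaster judged that both bonds would remain distant from their final lengths. The diene was thought to have only partly flattened toward the product, a mistaken picture, since its ring starts out flat and puckers as the product forms. The forecaster concluded that the transition state would sit centrally on the path, neither markedly early nor late.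

For the calculation, what follows is electronic energy at ωB97M-V/def2-TZVP on geometries from B3LYP-D3(BJ)/def2-SVP in the gas phase, with each barrier counted from the separated molecules, wherever nothing else is named. This step's numbers are for its exo transition state, which lies above the endo one. The optimised saddle point has a single imaginary frequency of 517i cm-1. Two barriers come from the calculation for this saddle point. One is a 16.0 kcal/mol barrier at B3LYP-D3(BJ)/def2-SVP in the gas phase, in electronic energy, above the separated molecules. The other is a 19.5 kcal/mol barrier at ωB97M-V/def2-TZVP//B3LYP-D3(BJ)/def2-SVP in the gas phase, in electronic energy, above the separated molecules. The blind forecast of 24.0 kcal/mol for the barrier in electronic energy above the separated molecules at ωB97M-V/def2-TZVP//B3LYP-D3(BJ)/def2-SVP in the gas phase came out 4.5 kcal/mol too high. Between the two ends of the step lies a reaction energy of -12.6 kcal/mol at ωB97M-V/def2-TZVP//B3LYP-D3(BJ)/def2-SVP in the gas phase, in electronic energy, between the separate, relaxed molecules of the two sides.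

The saddle point can also be taken apart into its two deformed partners. The 22.3 kcal/mol of electronic energy to distort partner A, the 16.2 kcal/mol of electronic energy to distort partner B and the electronic interaction energy of -22.5 kcal/mol between them add up to the barrier of 16.0 kcal/mol in electronic energy above the separated molecules at B3LYP-D3(BJ)/def2-SVP in the gas phase. Side by side, the electronic distortion energy of partner A at B3LYP-D3(BJ)/def2-SVP in the gas phase, 22.3 kcal/mol, is larger than that of partner B, 16.2 kcal/mol. The frontier orbitals of the separate partners give a further pair of numbers: the gap from the HOMO of partner A to the LUMO of partner B at B3LYP-D3(BJ)/def2-SVP, 5.4 eV, is smaller than the gap from the HOMO of partner B to the LUMO of partner A at B3LYP-D3(BJ)/def2-SVP, 6.0 eV.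

Next come the forming bonds themselves. The optimised structure has a C3-C4 distance of 1.94 Å at the transition state. The forecast of 2.05 Å for C3-C4 came out 0.11 Å too long, which counts as a hit. At the oxygen end of the new ring the structure has a C1-O8 distance of 2.11 Å. The forecast of 2.35 Å for C1-O8 came out 0.24 Å too long. In the product the two new bonds have a C3-C4 distance of 1.57 Å at the product end of the path and a C1-O8 distance of 1.45 Å.

How far have the bonds come at the saddle point? Bond orders are Wiberg bond orders in the IAO basis and charges are IAO charges, at B3LYP-D3(BJ)/def2-SVP. The bond order of C3-C4 at the transition state, 0.52, is larger than that of C1-O8, 0.32. Within the ring of partner A the calculation has a C5-C7 bond order of 1.41 at the transition state, a C3-C5 bond order of 1.29 and a C7-C1 bond order of 1.43. The carbonyl group of partner B shows a C4-O8 bond order of 1.39. The next question is the motion across the saddle point. C3-C4 makes up 72% of the stretching of the two forming bonds in the imaginary mode, and C1-O8 makes up 28% of the stretching of the two forming bonds in the imaginary mode. Along the path the bonds change in one stage. C3-C4 stands at 54% of its change in bond order at the transition state, and C1-O8 stands at 35% of its change in bond order. The two forming bonds have made 44% of their change in bond order on average. The blind forecast that the transition state would be central holds: the saddle point is central.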